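The ethoxy member is drawn as `CCO[C:6]1=[CH:8][CH:9]=[CH:3][C:5](C)(C)[S:1]1>>CCO[C:6](/[CH:8]=[CH:9]\[CH:3]=[C:5](C)C)=[S:1]`, the acetyl member as `CC(=O)[C:6]1=[CH:8][CH:9]=[CH:3][C:5](C)(C)[S:1]1>>CC(=O)[C:6](/[CH:8]=[CH:9]\[CH:3]=[C:5](C)C)=[S:1]`.

Taken from left to right as drawn, the one reaction is a six-electron ring opening of a 2H-thiopyran, in which the bond from sulfur to the saturated ring carbon breaks, to an open-chain thiocarbonyl compound with a cis middle double bond and so is the other.

Both reactions share one six-membered ring on the left-hand side, built from S1 and the five carbons C5, C3, C9, C8 and C6, with double bonds at C8-C6 and C3-C9 and two methyl groups on C5. The right-hand side of both is an open chain that runs C6, C8, C9, C3, C5, with S1 bound to C6 alone and the two methyl groups at the C5 end. The changes between the two sides are the same for both members. S1-C5 breaks, and the ring is gone with it. S1-C6 rises to a double bond, the thiocarbonyl group of the right-hand side. C9-C8 rises to a double bond, and so does C5-C3. C8-C6 drops to a single bond, and so does C3-C9. The one group that differs is the substituent on C6: the ethoxy member carries an ethoxy group there, bound through its oxygen, and the acetyl member an acetyl group, bound through its carbonyl carbon. On both sides of each reaction that group stands on C6, an atom whose bonds change, and C6 is bonded to S1, one end of the bond that breaks.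

The reaction energies compared are electronic ones, for the gas phase; a difference of 1.0 kcal/mol or less is too close to call; above that, the lower reaction energy is the more negative or less positive one; at neither level is a structure relaxed again: reactants and products stand as optimised at B3LYP-D3(BJ)/def2-SVP; a reaction energy is, for both members, the difference between the reactant and the product, each at its lowest located minimum, left-hand side subtracted from right-hand side. The ethoxy member's reaction energy at B3LYP-D3(BJ)/def2-SVP amounts to -1.3 kcal/mol, the acetyl member's to 13.9 kcal/mol; the difference comes to 15.2 kcal/mol, and the lower value belongs to the ethoxy member. At B3LYP-D3(BJ)/def2-TZVP the ethoxy member shows a reaction energy of -0.9 kcal/mol, the acetyl member one of 14.4 kcal/mol; the ethoxy member's reaction energy is the lower of the two, by 15.3 kcal/mol. The difference, the acetyl member's reaction energy less the ethoxy member's, is what a formal exchange would cost or give: the acetyl member's reaction forwards together with the ethoxy member's backwards. From B3LYP-D3(BJ)/def2-SVP to B3LYP-D3(BJ)/def2-TZVP, +0.4 kcal/mol is the shift of the ethoxy member's reaction energy and +0.5 kcal/mol that of the acetyl member's; the difference reads +15.2 kcal/mol at B3LYP-D3(BJ)/def2-SVP and +15.3 kcal/mol at B3LYP-D3(BJ)/def2-TZVP and so changes by 0.1 kcal/mol. From 242 reactions of this class 263 pairs were formed and counted: a reaction energy shifts by 0.6 kcal/mol in the median, a difference by 0.4 kcal/mol (sizes only); eight in ten differences change by 0.7 kcal/mol at most; a lower member is named at B3LYP-D3(BJ)/def2-SVP in 222 pairs; at B3LYP-D3(BJ)/def2-TZVP that member stays lower in 216, gives way in none, and the call is too close in 6; this pair was itself counted. In the case of one more pair from this class, take the difference at B3LYP-D3(BJ)/def2-TZVP to be its value at B3LYP-D3(BJ)/def2-SVP: within 0.7 kcal/mol of that value eight times out of ten; the lower member stays the lower in 216 of 222 pairs that can be ranked; the 0.4 kcal/mol of a difference compares with 0.6 kcal/mol for a reaction energy on its own: larger, though not double; what is measured is the change of level, not the error of either level. The rule, applied to this pair, misses by 0.1 kcal/mol, within the 0.7 kcal/mol allowed; and the ethoxy member keeps the lower reaction energy from B3LYP-D3(BJ)/def2-SVP to B3LYP-D3(BJ)/def2-TZVP.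

How often such an estimate holds was counted on some computed cases of the class; for further cases it may hold less often.

B3LYP-D3(BJ)/def2-TZVP puts the reaction energies too low: on the same geometries ωB97M-V/def2-TZVP gives +5.5 kcal/mol for the ethoxy member and +21.3 kcal/mol for the acetyl member. In electronic energy the step for the ethoxy member is therefore uphill, not downhill.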